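`c1c(F)c(F)[c:2]([F:7])[c:4](-[n:5]2[c:9]([S:6]CCC(N3CCN(c4nc5n(CC)cc(c(=O)c5cn4)C(=O)O)CC3)=O)nn[n:1]2)[cH:8]1`

The part that moves here is the bond N5-C4, which joins a five-membered ring of four nitrogens and one carbon to a benzene ring bearing three fluorines: `c1c(F)c(F)[c:2]([F:7])[c:4](-[n:5]2[c:9]([S:6]CCC(N3CCN(c4nc5n(CC)cc(c(=O)c5cn4)C(=O)O)CC3)=O)nn[n:1]2)[cH:8]1`. The step is a biaryl-type turn through the plane. Around N5-C4, C2 bears a fluorine, C8 bears a hydrogen, C9 bears a sulfur substituent and N1 is bare. From S6 a chain of two methylene groups and a carbonyl leads to a piperazine ring, and that ring carries a fused bicyclic acid with an ethyl group on nitrogen. Behind the energies and coordinates stands the neural network potential OrbMol v2. In the flat form C9 lines up with C8, and N1 with C2. Only this passage was computed, not the one that brings C9 past C2.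

The forecaster began with the two rings and found one encumbered side on each: the large sulfur on C9 against the bare N1, and fluorine F7 on C2 against H8 on C8. It judged the named passage the milder of the two possible pairings, with sulfur meeting H8 and the N1 lone pair meeting F7, whereas the opposite pairing would have driven sulfur into fluorine at far greater cost. Even this flat form, it reasoned, carried two penalties: a tight sulfur-hydrogen contact, eased by the wide outer angles of a five-membered ring, and an electrostatic repulsion between lone pair and fluorine, reinforced by adjacent dipoles. Flattening won back some conjugation, but it thought the gain slight with electron-poor rings on both sides. It therefore placed the start strongly twisted though short of perpendicular, with the thioether chain turned away and free to relax. Its barrier came from adding a term for the sulfur-hydrogen strain and a smaller term for the fluorine-nitrogen repulsion, then subtracting the recovered conjugation, which gave a moderate value. The distant piperazine and bicyclic acid, it held, played no part.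

The calculation follows the turn from the first minimum across the transition state to the second minimum. Gas-phase electronic energy is meant, counted from the starting minimum. The path crosses a 6.4 kcal/mol barrier. The path began from one starting conformer. The step ends 3.4 kcal/mol above its start, leaving a barrier of 3.0 kcal/mol for the way back. The potential approximates ωB97M-V with def2-TZVPD. The geometry at the three points reads as follows. At the transition state the twist about N5-C4 comes to 8°; it is about 45° in the first minimum and about 50° in the second minimum. At the saddle point the dihedral angle C9-N5-C4-C2 comes to 173°. The two contacts belong to opposite edges of the ring pair. On the edge where C9 faces C8, the closest contact at the transition state is S6···H8 at 2.36 Å. Where N1 passes C2, N1···F7 closes to 2.59 Å in the transition state. The angle C9-N5-C4 goes from 131° in the first minimum to 133° in the transition structure and to 130° in the second minimum. N5-C4 stays at 1.42 Å throughout.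

The forecast can now be set against these values, one verdict at a time. On the barrier the forecaster named 4.5 kcal/mol, which is 1.9 kcal/mol too low. On the twist at the start the forecaster offered 58°, which is about 13° too wide.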